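Two bonds must form in `COC(=O)[C:6]#[N+:1][N-:4]C.CC(C)[C:5]#[CH:3]>>COC(=O)[c:6]1[n:1][n:4](C)[cH:3][c:5]1C(C)C`, C6-C5 and N4-C3, and none must break outright. What do the structures themselves say? On the left, C6 carries the ester group and a triple bond to N1, which bears the formal positive charge. N4 bears the formal negative charge and the methyl group. In the second partner, `[CH:3]#[C:5]C(C)C`, C5 carries the isopropyl group and C3 carries the hydrogen, with a triple bond between them. On the right, C6, N1, N4, C3 and C5 make up a ring of five atoms, with the ester carbon and the isopropyl carbon as neighbours.

As drawn, from left to right, this step is a 1,3-dipolar cycloaddition of a nitrile imine to an alkyne.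

At the saddle point the reacting atoms form a ring of five atoms. A careful reader now wants to know where that saddle point comes from. It was optimised, with the minima on both sides, at B3LYP-D3(BJ)/def2-SVP. The levels M06-2X/def2-TZVP and PBE0-D3(BJ)/def2-TZVP enter as single points on those geometries.

That leaves three open questions. What does each change of level do to the barrier? How high is the barrier at each level? And what reaction energy belongs to each?

Before any number, the convention has to be known: unless something else is named, an energy here is an electronic energy at B3LYP-D3(BJ)/def2-SVP in the gas phase and a barrier is counted from the complex of the two partners.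

Take the shifts ahead of the values, beginning with the change to the first single-point level. Going from B3LYP-D3(BJ)/def2-SVP to M06-2X/def2-TZVP//B3LYP-D3(BJ)/def2-SVP, in electronic energy in the gas phase, raises the barrier, counted from the complex of the two partners, by 4.0 kcal/mol.

What does the second single-point level do to the same saddle point? Going from B3LYP-D3(BJ)/def2-SVP to PBE0-D3(BJ)/def2-TZVP//B3LYP-D3(BJ)/def2-SVP, in electronic energy in the gas phase, moves the barrier, counted from the complex of the two partners, by 0.3 kcal/mol: the two values count as about the same.

Those are differences, and a sceptic also asks for the values behind them. Level after level on the same structures (the saddle point and the minima on both sides, from B3LYP-D3(BJ)/def2-SVP), the barrier in electronic energy above the complex of the two partners in the gas phase reads 10.7 kcal/mol at B3LYP-D3(BJ)/def2-SVP, 14.7 kcal/mol at M06-2X/def2-TZVP and 11.0 kcal/mol at PBE0-D3(BJ)/def2-TZVP.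

The far end of the path remains to be asked about, in the same order of levels.

The calculation places the product at a -106.0 kcal/mol reaction energy in electronic energy between the minima at the two ends of the path at B3LYP-D3(BJ)/def2-SVP in the gas phase. Next comes a -106.1 kcal/mol reaction energy in electronic energy between the minima at the two ends of the path at M06-2X/def2-TZVP//B3LYP-D3(BJ)/def2-SVP in the gas phase. The third entry is a -110.7 kcal/mol reaction energy in electronic energy between the minima at the two ends of the path at PBE0-D3(BJ)/def2-TZVP//B3LYP-D3(BJ)/def2-SVP in the gas phase.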